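Study notes on one step, drawn with labels: `[N-:8]=[N+:9]=[O:6].CCO[C:1](C)=[CH2:5]>>CCO[C@@:1]1(C)[N:8]=[N:9][O:6][CH2:5]1`.

The forecaster thought the linear chain from N8 through N9 to O6 would be a poor dipole that resists bending. The step drawn here, read from left to right, is a 1,3-dipolar cycloaddition of nitrous oxide to an alkene. Partner A is `[N-:8]=[N+:9]=[O:6]`, which bears O6, N8 and N9, and partner B is `[CH2:5]=[C:1](C)OCC`, which bears C1 and C5.

Reading the drawing: C1 carries the ethoxy group and the methyl group, and C5 is the methylene end of the double bond. O6 and N8 are the two ends of the chain. Two new bonds must form, O6-C5 and N8-C1, and they close a five-membered ring of C1, N8, N9, O6 and C5. In the drawn product, O6-N9 drops to a single bond and C5-C1 drops to a single bond.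

The forecaster reasoned that this reluctance to bend would push the barrier up, and it argued that the loss of freedom on bringing two molecules together should push it up further. The forecaster reasoned that the ethoxy and methyl groups would make C1 the carbon best able to carry positive charge. It expected C5 to be the nucleophilic carbon of the double bond. It reasoned that O6-C5 should therefore run ahead at the transition state, and it expected N8-C1 to lag. It expected the forming carbon-oxygen bond to be the shorter of the two, and it expected N8-C1 to be the longer one. The forecaster assumed that ring closure would be strongly exothermic, but it also expected the poor dipole to keep the barrier up. It concluded that the transition state would be central, with both new bonds partly made.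

Now the calculation, one item at a time. The path runs in one stage. For the energies, the level is PBE0-D3(BJ)/def2-TZVP//B3LYP-D3(BJ)/def2-SVP in the gas phase, the energies are given in free energy (harmonic, 1 M) and a barrier is counted from the separated molecules, unless something else is named.

Frontier orbitals next. The calculation places the HOMO of partner B at -6.1 eV at B3LYP-D3(BJ)/def2-SVP and the LUMO of partner A at -0.5 eV at B3LYP-D3(BJ)/def2-SVP. On the other pairing stand the HOMO of partner A at -9.4 eV at B3LYP-D3(BJ)/def2-SVP and the LUMO of partner B at 1.0 eV at B3LYP-D3(BJ)/def2-SVP. The gap from the HOMO of partner B to the LUMO of partner A at B3LYP-D3(BJ)/def2-SVP, 5.6 eV, is smaller than the gap from the HOMO of partner A to the LUMO of partner B at B3LYP-D3(BJ)/def2-SVP, 10.4 eV.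

Then the cost of reaching the saddle point. Getting each partner into its transition-state shape costs energy, and the electronic distortion energy of partner B at B3LYP-D3(BJ)/def2-SVP in the gas phase, 11.8 kcal/mol, is smaller than that of partner A, 39.7 kcal/mol. Against this stands an electronic interaction energy of -22.6 kcal/mol between the two distorted partners at the transition state at B3LYP-D3(BJ)/def2-SVP in the gas phase.

Now the barrier itself. The first figure for the climb is a 29.0 kcal/mol barrier at B3LYP-D3(BJ)/def2-SVP in the gas phase, in electronic energy, above the separated molecules. The second figure, and the one to keep, is a 41.9 kcal/mol barrier at PBE0-D3(BJ)/def2-TZVP//B3LYP-D3(BJ)/def2-SVP in the gas phase, in free energy (harmonic, 1 M), above the separated molecules. The blind forecast of 42.0 kcal/mol for the barrier in free energy (harmonic, 1 M) above the separated molecules at PBE0-D3(BJ)/def2-TZVP//B3LYP-D3(BJ)/def2-SVP in the gas phase lies 0.1 kcal/mol over the calculated value and counts as a hit. For the step as a whole, the calculation gives a reaction energy of 5.6 kcal/mol at PBE0-D3(BJ)/def2-TZVP//B3LYP-D3(BJ)/def2-SVP in the gas phase, in free energy (harmonic, 1 M), between the separate, relaxed molecules of the two sides.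

On to the saddle-point geometry, carbon-oxygen side. The optimised structure has O6-C5 at 2.01 Å at the transition state. The forecast of 2.05 Å for O6-C5 is 0.04 Å longer than the calculated value and counts as a hit. The carbon-nitrogen side shows N8-C1 at 2.06 Å; the forecast of 2.35 Å for N8-C1 is 0.29 Å longer than the calculated value. For scale, the finished ring has O6-C5 at 1.42 Å at the product end of the path and N8-C1 at 1.50 Å.

By bond order is meant the Wiberg bond order in the IAO basis, by charge the IAO charge, at B3LYP-D3(BJ)/def2-SVP. How far have the bonds come at the saddle point? The bond order of O6-C5 at the transition state, 0.39, and that of N8-C1, 0.39, are about the same. The bonds already present in the partners show C5-C1 with a bond order of 1.38 at the transition state, O6-N9 with a bond order of 1.35 and N8-N9 with a bond order of 2.07. Across the two molecules, partner B has given up 0.23 e of charge at the transition state, and partner A has taken up 0.23 e of charge at the transition state. The two forming bonds have made 42% of their change in bond order on average at the transition state. The blind forecast that the transition state would be central holds: the transition state is central.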